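The bonds that have to be made in `F[C:3][F:2].CC[C:4]#[C:9]c1ccc(C(C)=O)cc1>>CC[C:4]1=[C:9](c2ccc(C(C)=O)cc2)[C@:3]1(F)[F:2]` are C3-C4 and C3-C9, and both of them end at the carbene carbon C3. As drawn, from left to right, this step is an addition of a singlet carbene to an alkyne (a cyclopropene forms). On the left stand two separate molecules. One is difluorocarbene, `F[C:3][F:2]`: its carbon C3 is drawn with two bonds, one to F2 and one to a second fluorine atom. The other is the alkyne `CC[C:4]#[C:9]c1ccc(C(C)=O)cc1`, whose triple bond joins C4 to C9. At C4 sits an ethyl group. At C9 sits a benzene ring, and that ring carries an acetyl group at the para position. On the right stands a single molecule, `CC[C:4]1=[C:9](c2ccc(C(C)=O)cc2)[C:3]1(F)[F:2]`, and the new ring in it has three members, all of them carbon. C3 now has four bonds: to C4, to C9, to F2 and to the second fluorine. C4-C9, drawn as a triple bond on the left, is drawn as a double bond on the right, and it is the only multiple bond of the new ring. No connection between two atoms drawn on the left is gone on the right: the change at C4-C9 is one of drawn bond order alone. No formal charge stands on any atom on either side.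

Both levels are run on one set of geometries, from B3LYP-D3(BJ)/def2-SVP; by reaction energy is meant the difference between the separate, relaxed molecules of the two sides; the comparison is of electronic energies in the gas phase. For this step the calculation gives a reaction energy of -57.2 kcal/mol at B3LYP-D3(BJ)/def2-SVP and of -51.4 kcal/mol at ωB97M-V/def2-TZVP: a shift of +5.8 kcal/mol. Over 239 counted steps of this class, the shift has its median at +6.1 kcal/mol; +5.0 kcal/mol to +7.3 kcal/mol holds eight of ten; among those counted, this step lies inside that span. As to a further step of the class, the class's rule gives that step's reaction energy at ωB97M-V/def2-TZVP as the one at B3LYP-D3(BJ)/def2-SVP plus 6.1 kcal/mol; 1.2 kcal/mol is the margin, as far as that span reaches from the median; the margin is on the shift between the two levels alone, not on how accurate either level is. This step by the rule: -57.2 kcal/mol plus 6.1 kcal/mol comes to -51.1 kcal/mol; the value computed at ωB97M-V/def2-TZVP is -51.4 kcal/mol, a gap of 0.3 kcal/mol, inside the margin.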